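A: Take `[OH:6][C@@H]1[C@@H](O)[C@@H]([C@H]2CNS(N2[C@@H]1O)(=O)=O)O.c1(N(C)C)cc[n+:7]([C:9](C)=O)cc1.CC(=O)[O-:8]>>[C@@H]12N(S(=O)(=O)NC1)[C@@H]([C@H]([O:6][C:9](C)=O)[C@@H](O)[C@@H]2O)O.CC([OH:8])=O.CN(C)c1cc[n:7]cc1`. The forecaster thought of the acetate as a base that would pull H6 off the ring hydroxyl while O6 attacked C9. It reasoned that C9-N7 would break as the pyridine ring left. As drawn, the step is an acyl transfer from an acyl pyridinium ion to an alcohol, with a carboxylate taking the proton.

B: What did it make of the hydroxyl?

A: The forecaster reasoned that a secondary ring hydroxyl would be much less acidic than acetic acid and that a free alkoxide would be out of reach. It reasoned that O6 would need substantial proton removal before it could bond firmly to C9. In the forecaster's view the neighbouring hydroxyl groups and the hemiaminal and sulfamide surroundings would raise the acidity slightly, which would favour early proton loss.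

B: What transition state did it draw from that?

A: The forecaster pictured a single transition state with the proton well over towards O8 and the new bond from O6 to C9 partly made. H6-O8 should be only slightly stretched beyond a normal hydroxyl bond. O6-C9 should be clearly stretched beyond a finished bond and should be short all the same.

B: And the height of the climb?

A: The forecaster judged the acetyl dimethylaminopyridinium a very strong acyl donor and expected the nearby base to help. In the gas phase the acetate should lie tightly bound to the cation as an ion pair. The forecaster argued that part of that attraction would have to be given up. It concluded that the barrier should reflect both effects.

B: Now the calculation, please.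

A: The energies and coordinates stem from a neural network potential named OrbMol v2. The potential approximates ωB97M-V with def2-TZVPD. A small network taught on related steps at the potential's target DFT level corrected each electronic energy. The measure is gas-phase electronic energy, from the reactant-side minimum; in that minimum the molecules form one complex.

B: How high is the step?

A: The calculation puts it at an activation barrier of 8.8 kcal/mol. The blind forecast of 12.0 kcal/mol for the barrier turned out 3.2 kcal/mol too high. The barrier starts from a single conformer and arrangement of the partners, and a lower one is not ruled out.

B: And the energy of the whole step?

A: It comes with an energy change of -11.8 kcal/mol, from one end of the path to the other, with the products together as one complex.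

B: What about the breaking bonds?

A: On the acyl side the optimised structures have C9-N7 at 1.47 Å at the path's reactant end and C9-N7 at 1.53 Å at the saddle. On the hydroxyl side they have O6-H6 at 1.02 Å in the path's first minimum and O6-H6 at 1.39 Å in the transition state.

B: Can you put bond orders on the saddle point?

A: Wiberg bond orders were computed with GFN2-xTB. The breaking pair shows a C9-N7 bond order of 0.82 in the transition structure and an O6-H6 bond order of 0.23. The forming pair shows an O6-C9 bond order of 0.29 and an H6-O8 bond order of 0.60.

B: Give me the new oxygen-carbon bond in lengths.

A: The product carries O6-C9 at 1.37 Å at the product end. The saddle point has an O6-C9 distance of 2.03 Å. The forecast of 1.70 Å for O6-C9 proved 0.33 Å too short.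

B: And the proton on the acetate oxygen?

A: The product shows H6-O8 measuring 0.98 Å at the end of the path. The saddle point shows an H6-O8 length of 1.09 Å. The forecast of 1.10 Å for H6-O8 was 0.01 Å too long. Electronic energies include no zero-point energy, while a hydrogen moves in this step. A hydrogen bond that is not drawn joins a hydroxyl hydrogen that stays on its atom to an oxygen (two bonds from O8) at all three points. At the end of this path the pyridine has left the carbon; a shallow tetrahedral adduct on the way is not ruled out at the reference level.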